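Let us start with what sits on the reacting atoms. On the board we have `c1ccc([C:9]#[N+:5][CH2-:7])cc1`. C9 carries a phenyl ring and is bonded to N5, which holds the formal positive charge. C7 stands on the other side of N5. It is a bare methylene end with the formal negative charge. Beside it we draw the alkyne `c1coc(C[C:1]#[CH:4])n1`. Its reacting atoms are the two carbons of the triple bond. C1 carries a methylene link to an oxazole ring, attached at the ring carbon between nitrogen and oxygen. C4 carries one hydrogen. So each molecule offers two ends: C9 and C1 are the substituted ones, C7 and C4 the unsubstituted ones.

There are two ways of joining these ends, and we name each path by what the substituted carbon of the alkyne meets. On the substituted carbon at unsubstituted carbon path, C1 meets the methylene end C7 and C4 meets C9: `c1ccc([C:9]#[N+:5][CH2-:7])cc1.c1coc(C[C:1]#[CH:4])n1>>c1ccc([C:9]2=[N:5][CH2:7][C:1](Cc3ncco3)=[CH:4]2)cc1`. Here C7-C1 forms and C9-C4 forms. On the substituted carbon at substituted carbon path the pairing is crossed: `c1ccc([C:9]#[N+:5][CH2-:7])cc1.c1coc(C[C:1]#[CH:4])n1>>c1ccc([C:9]2=[N:5][CH2:7][CH:4]=[C:1]2Cc2ncco2)cc1`. Here C9-C1 forms and C7-C4 forms. Both products hold a five-membered ring with one nitrogen. In one product the carbon with the oxazolylmethyl arm stands next to the carbon with the phenyl ring, and in the other a ring carbon lies between them.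

What should we look for from the structures alone? The forecaster reasoned that the saturated link would leave the alkyne with little electronic bias between C1 and C4. It judged that the room around the atoms should decide the matter. The forecaster pictured the phenyl ring shielding C9. It expected the oxazolylmethyl arm to press against that ring if C1 met C9. The forecaster reasoned that pairing C4 with C9 and C1 with the small methylene end would keep the two groups apart. The forecaster expected that the substituted carbon at unsubstituted carbon path would have the lower barrier, and it guessed the size of the gap too.

The setting, unless another is named: electronic energy, ωB97M-V/def2-TZVP//B3LYP-D3(BJ)/def2-SVP, the gas phase, with a barrier measured from the separated molecules. The blind forecast that the substituted carbon at unsubstituted carbon path would have the lower barrier does not hold: the barrier in electronic energy above the separated molecules at ωB97M-V/def2-TZVP//B3LYP-D3(BJ)/def2-SVP in the gas phase on the substituted carbon at unsubstituted carbon path, 7.6 kcal/mol, is higher than that on the substituted carbon at substituted carbon path, 5.4 kcal/mol. On the size of the gap, the blind forecast of 2.0 kcal/mol for the gap by which the substituted carbon at unsubstituted carbon path would lie below the other, both barriers taken in electronic energy above the separated molecules at ωB97M-V/def2-TZVP//B3LYP-D3(BJ)/def2-SVP in the gas phase, came out 4.2 kcal/mol too large.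

Now we follow the new bonds to the saddle points. The saddle point of the path that joins C1 to C7 shows 2.46 Å for C9-C4 and 2.50 Å for C7-C1 at the transition state of the substituted carbon at unsubstituted carbon path. Where C1 meets C9, the optimised structure has 2.50 Å for C9-C1 and 2.42 Å for C7-C4 at the transition state of the substituted carbon at substituted carbon path.

We put the two paths side by side. The barrier in electronic energy above the separated molecules at ωB97M-V/def2-TZVP//B3LYP-D3(BJ)/def2-SVP in the gas phase of the substituted carbon at substituted carbon path lies 2.2 kcal/mol below that of the substituted carbon at unsubstituted carbon path. In the calculation, the substituted carbon at substituted carbon path is favoured over the substituted carbon at unsubstituted carbon path, of the paths computed.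

What sets the two saddle points apart? We need a measure for bonds in the making. The bond orders are of Wiberg's kind, in the IAO basis, at B3LYP-D3(BJ)/def2-SVP. With that measure on the board, the mean share of their change in bond order that the two forming bonds have made at the transition state of the substituted carbon at unsubstituted carbon path, 19%, and that at the transition state of the substituted carbon at substituted carbon path, 20%, are about the same. As for the place of the saddle point along the way from reactants to product, the transition state is early in both paths.

Next we look inside each path and ask how its two new bonds stand to each other. C7-C1 and C9-C4 are about equally far along at the transition state of the substituted carbon at unsubstituted carbon path, and at the transition state of the substituted carbon at substituted carbon path, C7-C4 and C9-C1 are about equally far along. The synchronicity puts a number on that pairing: the synchronicity at the transition state of the substituted carbon at substituted carbon path, 0.92, is smaller than that at the transition state of the substituted carbon at unsubstituted carbon path, 0.98.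

What about the two products? The reaction energy in electronic energy between the separate, relaxed molecules of the two sides at ωB97M-V/def2-TZVP//B3LYP-D3(BJ)/def2-SVP in the gas phase on the substituted carbon at unsubstituted carbon path, -97.8 kcal/mol, and that on the substituted carbon at substituted carbon path, -97.2 kcal/mol, are about the same.

One question remains on the board, and it concerns the method used for the geometries. The barrier in electronic energy above the separated molecules at B3LYP-D3(BJ)/def2-SVP in the gas phase on the substituted carbon at unsubstituted carbon path, 4.3 kcal/mol, is higher than that on the substituted carbon at substituted carbon path, 2.3 kcal/mol.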